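Let us take this case slowly, you and I. What could the forecaster see? Only the drawn structures, the list of bonds that change, the method and the medium. What was hidden? Every number of the calculation.

Start, as it did, with the reactant `C[C:8](C)=[N:3]C[N:5]=[C:4]=O`. You have a carbon-nitrogen double bond between C8 and N3, with two methyl groups on C8. From N3 a single methylene carbon runs to N5, and N5 belongs to an isocyanate group with C4 as its carbon. Now the product `C[C:8]1(C)[C:4](=O)[N:5]2C[N:3]21`. The bond C8-C4 forms, and the bond N3-N5 forms. C8-N3 drops to a single bond, and N5-C4 drops to a single bond as well. Which rings result? N3, N5 and the methylene carbon make a ring of three atoms. C8, C4, N5 and N3 make a ring of four atoms, and the two rings share the nitrogen-nitrogen edge. The oxygen on C4 ends as the carbonyl oxygen of an amide.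

How did the forecaster argue from that? The forecaster reasoned that a small bicycle with a shared nitrogen-nitrogen edge would be costly to build. It reasoned that the pairing of atoms should be unfavourable too, since the imine nitrogen would by its polarity rather attack the isocyanate carbon. The forecaster pictured two nitrogen lone pairs that would be pushed against each other. The new amide carbonyl was thought to give some driving force, but the forecaster judged that this would not pay for the two small rings. From this it expected a barrier above what cycloadditions usually need. The forecaster argued that a product lying above the reactant should mean a late transition state. On the lengths, the forecaster reasoned that the two nitrogens would start close through their methylene link, so their contact should be the shorter one at the saddle point. The carbon-carbon contact was expected to be the longer one, since a carbon with two methyl groups would have to reach the isocyanate carbon.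

Now to the calculation, item by item. The reacting atoms form a ring of four atoms at the transition state, and the path runs in one stage. How close have the two carbons come? The optimised saddle point has a C8-C4 distance of 1.66 Å at the transition state. Here the forecast of 2.05 Å for C8-C4 is 0.39 Å longer than the calculated value. For scale, the same bond ends with a C8-C4 distance of 1.54 Å at the product end of the path. And the two nitrogens? Between them the saddle point shows an N3-N5 distance of 2.04 Å at the transition state. The forecast of 1.85 Å for N3-N5 is 0.19 Å shorter than the calculated value. In the finished bicycle you find an N3-N5 distance of 1.56 Å at the product end of the path.

Lengths tell you where the atoms are; how much bonding is there? A word on terms: by bond order is meant the Wiberg bond order in the IAO basis, by charge the IAO charge, at B3LYP-D3(BJ)/def2-SVP. With that settled, the bond order of N3-N5 at the transition state, 0.40, is smaller than that of C8-C4, 0.69. The two old double bonds are on the move as well, with a bond order of 1.14 for C8-N3 at the transition state and a bond order of 1.31 for N5-C4. Counted as progress, C8-C4 stands at 75% of its change in bond order, while N3-N5 stands at 43% of its change in bond order. The calculation also assigns a synchronicity of 0.72 at the transition state. And the average? There the two forming bonds have made 59% of their change in bond order on average at the transition state. As to where on the path the saddle point lies, the blind forecast that the transition state would be late does not hold: this is a central transition state.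

That leaves the energies, and you need the convention before the values: energies are given in electronic energy at ωB97M-V/def2-TZVP//B3LYP-D3(BJ)/def2-SVP in the gas phase, unless something else is named, and a barrier is counted from the minimum at the reactant end of the path. How does the product stand against the reactant? The computed path ends with a reaction energy of 47.3 kcal/mol in electronic energy between the minima at the two ends of the path at ωB97M-V/def2-TZVP//B3LYP-D3(BJ)/def2-SVP in the gas phase. How high is the climb to the saddle point? For it the calculation finds a barrier in electronic energy above the minimum at the reactant end of the path at ωB97M-V/def2-TZVP//B3LYP-D3(BJ)/def2-SVP in the gas phase that comes to 73.7 kcal/mol. On that height, the blind forecast of 58.0 kcal/mol for the barrier in electronic energy above the minimum at the reactant end of the path at ωB97M-V/def2-TZVP//B3LYP-D3(BJ)/def2-SVP in the gas phase lies 15.7 kcal/mol under the calculated value.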